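In `F[C:8]F.O=C[C:5](F)=[CH2:2]>>O=C[C@@:5]1(F)[C:8](F)(F)[CH2:2]1`, the bonds to be made are C8-C2 and C8-C5. As drawn, from left to right, this step is an addition of a singlet carbene to an alkene (cyclopropanation). The left side holds two molecules. In `F[C:8]F`, difluorocarbene, C8 bears two fluorine atoms and has no other bond. The partner `O=C[C:5](F)=[CH2:2]` is an alkene and an aldehyde at once: C2 is a methylene end, doubly bonded to C5, and C5 bears one fluorine atom and the formyl group. The right side holds one molecule, `O=C[C@@:5]1(F)[C:8](F)(F)[CH2:2]1`, a cyclopropane whose ring atoms are C2, C5 and C8. No bond of the left side is gone, and C2-C5 drops to a single bond. C8 has two bonds on the left and four on the right. C5, bonded to fluorine, the formyl carbon, C2 and C8, is a stereocentre, and the product is drawn as one enantiomer. All energies are electronic energies in the gas phase; a reaction energy is the difference between the separate, relaxed molecules of the two sides; one set of geometries, optimised at B3LYP-D3(BJ)/def2-SVP, serves both levels. This step's reaction energy reads -48.1 kcal/mol at B3LYP-D3(BJ)/def2-SVP and -40.0 kcal/mol at B3LYP-D3(BJ)/def2-TZVP; the shift is +8.1 kcal/mol. Over 134 counted steps of this class, the shift has its median at +9.4 kcal/mol; +8.7 kcal/mol to +10.1 kcal/mol holds eight of ten; this step is among those counted and lies under that span. As to a further step of the class, the class's rule gives that step's reaction energy at B3LYP-D3(BJ)/def2-TZVP as the one at B3LYP-D3(BJ)/def2-SVP plus 9.4 kcal/mol, with a margin of 0.7 kcal/mol, that span's farthest reach from its median; that margin is on the change of level alone. Applied to this step, the rule turns -48.1 kcal/mol into -38.7 kcal/mol (plus 9.4 kcal/mol), against -40.0 kcal/mol at B3LYP-D3(BJ)/def2-TZVP; the two values lie 1.3 kcal/mol apart, outside the margin.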